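The ring of atoms in which the bonds change spans two molecules: `CC(=O)N[c:8]1o[cH:4][cH:7][cH:6]1.C[N:5]=[O:2]>>CC(=O)N[C@:8]12O[C@H:4]([CH:7]=[CH:6]1)[O:2][N:5]2C`. The step drawn here, read from left to right, is a hetero-Diels-Alder reaction of a diene with a heterodienophile. At the saddle point the reacting atoms C8, C6, C7, C4, O2 and N5 form a ring of six atoms, and the shape is endo, with methyl as the reference group. The diene `CC(=O)N[c:8]1[cH:6][cH:7][cH:4]o1` is a five-membered ring of one oxygen and four carbons. Its ends are C8 and C4, both bonded to the ring oxygen, and its inner carbons are C6 and C7. C8 carries the acetamido group through that group's nitrogen, while C4 carries a hydrogen. The heterodienophile `C[N:5]=[O:2]` is nitrosomethane, with a double bond N5-O2 and a methyl group on N5. C8-N5 forms and C4-O2 forms. As drawn, C8-C6 drops to a single bond, C7-C4 drops to a single bond, C6-C7 rises to a double bond, and N5-O2 drops to a single bond. In the product `CC(=O)N[C@:8]12[CH:6]=[CH:7][C@H:4]([O:2][N:5]1C)O2` the oxygen of the diene is a one-atom bridge between C8 and C4; C8 bears both the acetamido nitrogen and N5, and C4 bears its hydrogen and O2. In this class two molecules meet at the saddle point; level, geometries and harmonic frequencies: B3LYP-D3(BJ)/def2-SVP, gas phase; both barriers count from the separated molecules. The energy that vibrations keep at absolute zero, the zero-point energy, differs between starting point and saddle point: that difference is added to the electronic barrier. This step's barrier is 10.7 kcal/mol in electronic energy and 12.7 kcal/mol with zero-point energy: a correction of +2.0 kcal/mol. 630 of this class's steps give a median correction of +2.0 kcal/mol; their middle four fifths span +1.4 kcal/mol to +2.5 kcal/mol; the step told here lies inside that range. A margin of 0.6 kcal/mol around the electronic barrier plus 2.0 kcal/mol took in at least four in five of these steps: keep it for a further step. Applied here the rule yields 12.7 kcal/mol, the calculation 12.7 kcal/mol; that leaves 0.0 kcal/mol, which is inside the margin.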